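What happens when `FC(F)(F)[C:4](=[CH2:2])[CH-:9][N+:3]#[C:5]C1CCCC1>>FC(F)(F)[C:4]1=[CH:9][N:3]=[C:5](C2CCCC2)[CH2:2]1` runs from left to right?

Let us start with the groups. C4 carries the trifluoromethyl group and is doubly bonded to the methylene end, C2. Its other neighbour is C9, which bears one hydrogen and the formal negative charge. C9 is joined to N3, which bears the formal positive charge and a triple bond to C5. C5 carries the cyclopentyl group.

The step drawn here, read from left to right, is a 1,5-electrocyclisation of a C-vinyl nitrile ylide.

One bond forms, C5-C2. The product `FC(F)(F)[C:4]1=[CH:9][N:3]=[C:5](C2CCCC2)[CH2:2]1` holds a five-membered ring, and its drawing shows no formal charges. Around the new bond, the drawing also changes: C4-C2 drops to a single bond, C9-C4 rises to a double bond, and C5-N3 drops to a double bond.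

That leaves the open questions. How close are the two closing carbons at the saddle point, and how far has each bond come there? The optimised saddle point has a single imaginary frequency of 405i cm-1 and a C5-C2 distance of 2.42 Å at the transition state. The finished ring then has a C5-C2 distance of 1.52 Å at the product end of the path.

To follow the bonds, a definition helps: by bond order is meant the Wiberg bond order in the IAO basis, by charge the IAO charge, at B3LYP-D3(BJ)/def2-SVP. C5-C2 has made 25% of its change in bond order at the transition state, with a bond order of 0.33 for C5-C2. The neighbouring bonds stand at a bond order of 1.32 for C9-C4, a bond order of 1.53 for C4-C2 and a bond order of 1.94 for C5-N3.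

Where does this point lie between the two ends of the path? The transition state is early, and along the path the bonds change in one stage.

What happens to the charge on the two closing atoms on the way there? For the nitrile carbon, the calculation places 0.00 e on C5 at the reactant end of the path and 0.08 e on C5 at the transition state. The methylene end carries -0.31 e on C2 at the reactant end of the path and -0.33 e on C2 at the transition state.

Now, how high is the climb? The level is ωB97M-V/def2-TZVP//B3LYP-D3(BJ)/def2-SVP in the gas phase, the energies are given in free energy (harmonic, 1 M) and a barrier is counted from the minimum at the reactant end of the path, unless something else is named. The ring closure has to pass a barrier that comes to 10.4 kcal/mol above the minimum at the reactant end of the path, in free energy (harmonic, 1 M) at ωB97M-V/def2-TZVP//B3LYP-D3(BJ)/def2-SVP in the gas phase.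

And where does the step end? The path finishes with a -47.7 kcal/mol reaction energy between the minima at the two ends of the path, in free energy (harmonic, 1 M) at ωB97M-V/def2-TZVP//B3LYP-D3(BJ)/def2-SVP in the gas phase.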